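The two reactants are drawn alike except at one position. In `C=[C:6]([C:1](N)=O)[C:4](O)=[CH2:7]` the carbonyl carbon C1 carries an amino group, and in `C=[C:6]([C:1](C)=O)[C:4](O)=[CH2:7]` it carries a methyl group. C1 is itself a reacting atom: in the reactant it is bonded to C6, in the product to C7. The varied group therefore sits directly on the atom that exchanges one bond for another. Between the two drawn sides C1-C6 breaks and C1-C7 forms. C4-C7 drops to a single bond, and C4-C6 rises to a double bond, which leaves an allene unit in the product. The hydroxyl group on C4 and the terminal methylene group on C6 are common to both members. At the transition state the reacting atoms C1, C6, C4 and C7 form a ring of four atoms. For the amino member the step reads `C=[C:6]([C:1](N)=O)[C:4](O)=[CH2:7]>>C=[C:6]=[C:4](O)[CH2:7][C:1](N)=O`.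

From the structures alone, the forecaster reasoned that the bridging acyl carbon would depend on its empty carbonyl orbital to take up electron density from the three-carbon unit. A methyl group was expected to leave that orbital nearly untouched. The forecaster argued that the amino lone pair would feed into the carbonyl group and would make C1 a reluctant bridging partner. It also thought that the amide would give up some conjugation with the neighbouring alkene that the product would not return. The forecaster expected both effects to disadvantage the amide, by a margin it judged to be moderate.

On conventions, energies are given in electronic energy at B3LYP-D3/TZVP in the gas phase, unless something else is named, and a barrier is counted from the reactant as the data set optimised it on its own. The energies are the RGD1 data set's own, at B3LYP-D3/TZVP; the set assigned each saddle point to its reaction with a trained classifier and reports no path followed from any of them at a DFT level; bond orders and charges are ours, at B3LYP-D3(BJ)/def2-SVP on the data set's geometries. As to which member comes out below the other, the blind forecast that the methyl member would have the lower barrier holds: the barrier in electronic energy at B3LYP-D3/TZVP in the gas phase (above the reactant as the data set optimised it on its own) for the methyl member, 70.0 kcal/mol, is lower than that for the amino member, 79.6 kcal/mol. For the size of the separation, the blind forecast of 3.0 kcal/mol for the gap by which the methyl member would lie below the other, both barriers taken in electronic energy at B3LYP-D3/TZVP in the gas phase (above the reactant as the data set optimised it on its own), came out 6.6 kcal/mol too small. Stated directly between the members, the barrier in electronic energy at B3LYP-D3/TZVP in the gas phase (above the reactant as the data set optimised it on its own) of the amino member lies 9.6 kcal/mol above that of the methyl member.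

The two transition states can now be set side by side, with one definition in place: by bond order is meant the Wiberg bond order in the IAO basis, by charge the IAO charge, at B3LYP-D3(BJ)/def2-SVP on the data set's geometries. The new bond to C1 is the natural place to begin. The calculation finds that the share of its change in bond order that C1-C7 has made at the transition state of the amino member, 52%, is smaller than that at the transition state of the methyl member, 62%. The bond that C1 gives up is treated next, and here the share of its change in bond order that C1-C6 has made at the transition state of the amino member, 49%, is larger than that at the transition state of the methyl member, 41%. Within the methyl member alone, at the transition state of the methyl member, C1-C6 is less advanced than C1-C7. For the overall position of the saddle points, the transition state is central in both members.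

The charges on the reacting atoms come next. On the substituted carbon, the charge on C1 at the transition state of the amino member, 0.42 e, is more positive than that at the transition state of the methyl member, 0.35 e. For the two carbons between which C1 is exchanged, the two members are about the same in the charge on C6 and the charge on C7, all at the transition state. The energies of the product sides complete the comparison: the reaction energy in electronic energy at B3LYP-D3/TZVP in the gas phase (between the molecules of the two sides, each as the data set optimised it on its own) for the amino member, 12.1 kcal/mol, is lower than that for the methyl member, 13.6 kcal/mol.

Which feature of the transition state goes with the barrier in this pair?

In this pair the lower barrier in electronic energy at B3LYP-D3/TZVP in the gas phase goes with the larger share of its change in bond order that C1-C7 has made at the transition state.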